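Which bonds have to be made and broken in `C[C:2](=[O:5])[C:6](C1CCCC1)=[C:3]=[O:1].C[CH:7]=[O:9]>>C[C:2]1=[C:6](C2CCCC2)[C:3](=[O:1])[O:9][C@@H:7](C)[O:5]1`, and what stands at the reacting atoms?

The step drawn here, read from left to right, is a [4+2] cycloaddition of an alpha-oxoketene with a carbonyl compound to a 1,3-dioxin-4-one.

The bonds to be made are O5-C7 and C3-O9, and no bond breaks outright. O5-C2, C6-C3 and C7-O9 each drop to a single bond, and C2-C6 rises to a double bond. On the left stand two molecules. In the alpha-oxoketene `C[C:2](=[O:5])[C:6](=[C:3]=[O:1])C1CCCC1`, C6 carries a cyclopentyl group and has two further neighbours. One is the ketene carbon C3, joined to C6 by a double bond and bearing O1. The other is the ketone carbon C2, joined to C6 by a single bond and bearing O5 and a methyl group. Acetaldehyde `C[CH:7]=[O:9]` is the carbonyl partner: its C7 bears a methyl group and a hydrogen and is double-bonded to O9. On the right stands one molecule, `C[C:2]1=[C:6](C2CCCC2)[C:3](=[O:1])[O:9][C@@H:7](C)[O:5]1`, with a new ring of six atoms, four carbons and two oxygens. That ring runs C2, C6, C3, O9, C7, O5. In it, C2 bears the methyl group, C6 the cyclopentyl group and C3 the carbonyl oxygen O1. C7 is a stereocentre, bonded to O5, O9, a methyl group and a hydrogen, and is drawn with one configuration.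

Each reaction energy is taken between the separate, relaxed molecules of the two sides; electronic energies in the gas phase are used throughout; the geometries come from B3LYP-D3(BJ)/def2-SVP and stay the same at both levels. At B3LYP/def2-SVP this step's reaction energy is -29.1 kcal/mol; at B3LYP-D3(BJ)/def2-SVP it is -34.4 kcal/mol, a shift of -5.3 kcal/mol. In this class, with 473 steps counted, the median shift is -6.1 kcal/mol, with eight of ten between -7.6 kcal/mol and -4.3 kcal/mol; this step is among those counted and lies inside that span. For a further step in this class, take 6.1 kcal/mol off the value at B3LYP/def2-SVP, and the result estimates that step's reaction energy at B3LYP-D3(BJ)/def2-SVP; 1.8 kcal/mol is the margin, as far as that span reaches from the median; the margin tells how well the one level can stand in for the other in this class, not how accurate either is. This step by the rule: -29.1 kcal/mol less 6.1 kcal/mol comes to -35.2 kcal/mol; the calculation at B3LYP-D3(BJ)/def2-SVP has -34.4 kcal/mol; the two values lie 0.8 kcal/mol apart, inside the margin.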